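In `C[c:1]1nc[cH:9][n:7][n:6]1.C1CC1[C:3]#[CH:8]>>C[c:1]1nc[cH:9][cH:8][c:3]1C1CC1.[N:7]#[N:6]`, a methyl group sits on C1 of the triazine and a hydrogen on C9, and the alkyne carries a cyclopropyl group on C3 and a hydrogen on C8. As drawn, from left to right, this step is a Diels-Alder reaction of a triazine or pyridazine with an alkyne in which dinitrogen leaves in the same kinetic step. From the saddle point the path followed at this level leads down to the aromatic ring and dinitrogen and passes the bicyclic adduct's geometry without stopping at a minimum. The triazine is a six-membered ring of three nitrogen and three carbon atoms, in which C1 and C9 stand opposite each other. On one side they are linked through the adjacent nitrogens N6 and N7, on the other through the third ring nitrogen, which is bonded to C1, and a ring carbon bearing hydrogen, which is bonded to C9. In the alkyne, C3-C8 is a terminal triple bond. The new bonds C1-C3 and C9-C8 join the two carbons of the alkyne to the two opposite ring carbons. C1-N6 and N7-C9 break, and N6 and N7 leave as dinitrogen, with N6-N7 as its triple bond. A pyridine ring remains, in which C3-C8 is a ring bond, C1 bears the methyl group beside C3 with its cyclopropyl group, and C8 and C9 each bear a hydrogen. Both barriers are electronic energies in the gas phase, counted from the separated molecules, on geometries from B3LYP-D3(BJ)/def2-SVP. Between B3LYP-D3(BJ)/def2-SVP and ωB97M-V/def2-TZVP this step's barrier moves by +4.3 kcal/mol: from 20.4 kcal/mol to 24.7 kcal/mol. For that change the class's median is +4.1 kcal/mol over 296 steps computed alike; eight of ten lie between +3.0 kcal/mol and +6.4 kcal/mol; this step lies inside that span. What to allow for on a next step of this class computed alike: 2.3 kcal/mol around the barrier at B3LYP-D3(BJ)/def2-SVP with the class's median added, as in eight of ten or more of these steps. The bare distance between this step's two barriers is 4.3 kcal/mol; the sum comes to 24.5 kcal/mol with the median, 0.2 kcal/mol away: within the allowance. This step is itself among the 296 steps counted.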